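`C/[N:8]=[N+:4](\C)[N-:9]C.N#CC[CH:6]=[CH2:2]>>C[N:8]1[N:4](C)[N:9](C)[C@@H:6](CC#N)[CH2:2]1`

`C/[N:8]=[N+:4](\C)[N-:9]C.O=[N+]([O-])[CH:6]=[CH2:2]>>C[N:8]1[N:4](C)[N:9](C)[C@@H:6]([N+](=O)[O-])[CH2:2]1`

The pair shown is made of two reactions of a single class: each time, from left to right as drawn, a 1,3-dipolar cycloaddition of an azimine to an alkene.

One group separates the two reactions: where the cyanomethyl member has a cyanomethyl group on C6, the nitro member has a nitro group. On the left-hand side of each reaction stand two separate molecules. One is the azimine, identical in both members: a chain of three nitrogens, N8, N4 and N9, each bearing a methyl group, with N8 double-bonded to N4, a positive charge on N4 and a negative charge on N9. The other is a terminal alkene, with C2 as its methylene end and C6 as the carbon that bears the changed group. On the right-hand side of each reaction stands one molecule, a saturated five-membered ring made of N8, N4, N9, C6 and C2, with no formal charge on any ring atom. The right-hand side has two new bonds, N8-C2 and N9-C6. No connection between atoms is gone, but C2-C6 drops to a single bond, and N8-N4 drops to a single bond as well. The changed group sits directly on C6, an atom whose bonds change, on both sides of each reaction. The cyanomethyl group is joined to C6 through its methylene carbon, the nitro group through its nitrogen.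

Two reaction energies within 1.0 kcal/mol of each other are too close to call; otherwise the more negative one is named as the lower; reactants and products keep the structures optimised at B3LYP-D3(BJ)/def2-SVP, where their harmonic frequencies are computed as well; only the kind of energy changes; level and medium stay B3LYP-D3(BJ)/def2-SVP and the gas phase; either member's reaction energy is a difference between the separate, relaxed molecules of the two sides: right-hand side less left-hand side; the zero-point-corrected energy of a molecule is its electronic energy together with what its harmonic vibrations hold at absolute zero.

In electronic energy the reaction energy of the cyanomethyl member is -34.4 kcal/mol and that of the nitro member -36.9 kcal/mol; the nitro member's reaction energy is the lower of the two, by 2.5 kcal/mol.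

For the reaction energy in the zero-point-corrected energy the calculation returns -30.1 kcal/mol for the cyanomethyl member and -32.6 kcal/mol for the nitro member; the two differ by 2.5 kcal/mol, with the nitro member the lower.

The difference, the nitro member's reaction energy less the cyanomethyl member's, is itself a reaction energy: that of a formal exchange, the nitro member's reaction run forwards and the cyanomethyl member's run backwards.

The cyanomethyl member's reaction energy shifts by +4.3 kcal/mol between electronic energy and the zero-point-corrected energy; the nitro member's shifts by +4.3 kcal/mol; the difference is -2.5 kcal/mol both times: unchanged to the tenth.

The count for this class covers 300 pairs built from 222 reactions: a reaction energy shifts by 4.7 kcal/mol in the median, a difference by 0.2 kcal/mol (sizes only); eight in ten differences change by 0.4 kcal/mol at most; a lower member is named in electronic energy in 235 pairs; in the zero-point-corrected energy that member stays lower in 228, gives way in none, and the call is too close in 7; the pairs counted for the class include this pair.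

If a pair is a new one of this class, the difference in the zero-point-corrected energy can be put equal to the one in electronic energy, a rule that is off by 0.4 kcal/mol or less eight times out of ten; in 228 of the 235 ranked pairs the lower member stays the same; one reaction energy alone shifts by 4.7 kcal/mol in the median, at least double the 0.2 kcal/mol of a difference; the 0.4 kcal/mol reflects how the differences scatter, not how accurate the harmonic treatment is.

The rule holds exactly here: the difference is the same to the tenth at both settings; the nitro member stays the lower member, in electronic energy and in the zero-point-corrected energy.

How often such an estimate holds was counted on some computed cases of the class; for further cases it may hold less often.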